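Student: When `CC=O` meets `CC1(C)CO1` and gives `C=C(C)OCC(C)O`, how does the reaction run along its path, and how high is the climb?

Tutor: Start with what the drawings show. In `C[C:4]1([CH3:2])O[CH2:9]1` a ring of three atoms holds C4, C9 and an oxygen. C4 carries two methyl groups, and one of them is C2 with the hydrogen H2. C9 is a methylene group. In `C[CH:6]=[O:5]` the carbon C6 bears a methyl group and a hydrogen and is doubly bonded to O5. Now compare with `C[CH:6]([OH:5])[CH2:9]O[C:4](C)=[CH2:2]`. C9-C6 forms. H2-O5 forms. C4-C9 breaks, while the ring oxygen stays attached to both C4 and C9. C2-H2 breaks. C4-C2 rises to a double bond, and C6-O5 drops to a single bond. The reacting atoms form a ring of six atoms at the transition state.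

Before any number, here is how a forecaster who saw only the structures thought about it. The forecaster reasoned that the ring oxygen could support positive character on C4 as C4-C9 stretches. It reasoned that C9 would then add to C6, and that O5 would be the acceptor for H2. The forecaster argued that breaking a carbon-carbon bond and a methyl carbon-hydrogen bond without any catalyst should be costly, so it expected a barrier above that of ordinary pericyclic reactions. The forecaster thought the carbon-carbon changes would create a charge separation that only then would pull H2 across, so C9-C6 was expected to change before H2-O5. It concluded that the hydrogen transfer would finish behind the saddle point, so that the path would run in two stages through one transition state. The saddle point itself was expected to be central.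

Now the calculation. Two conventions are needed: the level is B3LYP-D3(BJ)/def2-SVP in the gas phase and the energies are given in electronic energy, unless something else is named; a barrier is counted from the complex of the two partners, and by bond order is meant the Wiberg bond order in the IAO basis.

Walk the path from the reactant end and look at the four bonds that form or break. Near the start of the stretch, at 3% of the stretch of the path in which the bonds change the electronic energy at B3LYP-D3(BJ)/def2-SVP in the gas phase is 22.6 kcal/mol above the complex of the two partners, with C9-C6 at 2.32 Å (bond order 0.07), H2-O5 at 1.81 Å (0.04), C4-C9 at 1.55 Å (0.91), C2-H2 at 1.09 Å (0.90).

Where does the top lie? The transition state comes at 50% of the stretch of the path in which the bonds change. On that placement, the blind forecast that the transition state would be central holds: judged by how far the bond changes have come, the transition state is central.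

Next, look beyond the top, at where H2 now stands between C2 and O5 and where C9 stands between C4 and C6: at 75% of the stretch of the path in which the bonds change the electronic energy at B3LYP-D3(BJ)/def2-SVP in the gas phase is 35.1 kcal/mol above the complex of the two partners, with C9-C6 at 1.86 Å (bond order 0.84), H2-O5 at 0.98 Å (0.74), C4-C9 at 2.05 Å (0.09), C2-H2 at 1.69 Å (0.11).

Do the bonds change one by one? As to the sequence of the two new bonds, the blind forecast that C9-C6 would change before H2-O5 along the path stays open: the calculation does not settle it. The forecast that the path would run in two stages does not hold: the path has a single stage.

Finally the height of the climb. The path's own top corresponds to a barrier of 57.3 kcal/mol in electronic energy above the complex of the two partners at B3LYP-D3(BJ)/def2-SVP in the gas phase. A second level on the same geometries yields a barrier of 61.6 kcal/mol in electronic energy above the complex of the two partners at ωB97M-V/def2-TZVP//B3LYP-D3(BJ)/def2-SVP in the gas phase. For the height, the blind forecast of 55.0 kcal/mol for the barrier in electronic energy above the complex of the two partners at B3LYP-D3(BJ)/def2-SVP in the gas phase was 2.3 kcal/mol too low.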